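Read as drawn, the reaction is `C1C[N+:4]([O-:9])=[CH:5]C1.CCOC[C:6]#[CH:2]>>CCOC[C:6]1=[CH:2][O:9][N:4]2CCC[C@H:5]21`. The left-hand ring, `[O-:9][N+:4]1=[CH:5]CCC1`, has five members. N4 carries a formal positive charge, bears O9 with its formal negative charge, and is double-bonded to C5. C5 carries one hydrogen and is bonded to a ring methylene group. The partner `[CH:2]#[C:6]COCC` has a triple bond between C2 and C6. C2 is the terminal carbon with its hydrogen, and C6 bears the ethoxymethyl group. The step drawn here, read from left to right, is a 1,3-dipolar cycloaddition of a nitrone to an alkyne. Two bonds form, C5-C6 and O9-C2, and the atoms C5, N4, O9, C2 and C6 close a new five-membered ring fused to the old one. C5-N4 drops to a single bond, C6-C2 is a double bond in the product, and neither N4 nor O9 has a formal charge there.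

The forecaster reasoned that the cyclic nitrone would be reasonably reactive and that the unactivated alkyne would restrain the barrier. The forecaster judged that forming two new bonds and losing the charge separation of the nitrone would make the step strongly exothermic.

How high is the saddle point? For what comes next, unless the sentence names something else, read every energy as electronic energy at ωB97M-V/def2-TZVP on geometries from B3LYP-D3(BJ)/def2-SVP in the gas phase and every barrier as measured from the separated molecules. The calculation gives a barrier of 12.8 kcal/mol above the separated molecules, in electronic energy at ωB97M-V/def2-TZVP//B3LYP-D3(BJ)/def2-SVP in the gas phase. The blind forecast of 15.0 kcal/mol for the barrier in electronic energy above the separated molecules at ωB97M-V/def2-TZVP//B3LYP-D3(BJ)/def2-SVP in the gas phase came out 2.2 kcal/mol too high.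

That figure is one of several for the same saddle point. Zero-point energy is the vibrational energy that a molecule retains even in its lowest state. Including it yields a barrier of 14.1 kcal/mol above the separated molecules, in electronic energy with zero-point energy at ωB97M-V/def2-TZVP//B3LYP-D3(BJ)/def2-SVP in the gas phase. The next kind of energy brings a barrier of 13.6 kcal/mol above the separated molecules, in enthalpy at ωB97M-V/def2-TZVP//B3LYP-D3(BJ)/def2-SVP in the gas phase. Free energy then comes in with a barrier of 26.6 kcal/mol above the separated molecules, in free energy (harmonic, 1 atm) at ωB97M-V/def2-TZVP//B3LYP-D3(BJ)/def2-SVP in the gas phase. Grimme's treatment of the low modes gives a barrier of 27.5 kcal/mol above the separated molecules, in free energy (low modes after Grimme, 1 atm) at ωB97M-V/def2-TZVP//B3LYP-D3(BJ)/def2-SVP in the gas phase. A change of standard state leads to a barrier of 24.8 kcal/mol above the separated molecules, in free energy (harmonic, 1 M) at ωB97M-V/def2-TZVP//B3LYP-D3(BJ)/def2-SVP in the gas phase. With both changes in place, the value is a barrier of 25.6 kcal/mol above the separated molecules, in free energy (low modes after Grimme, 1 M) at ωB97M-V/def2-TZVP//B3LYP-D3(BJ)/def2-SVP in the gas phase.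

The starting point of the count is a separate choice, and the complex of the two partners offers a second zero. Counted from there, the saddle point shows a barrier of 19.5 kcal/mol above the complex of the two partners, in electronic energy at ωB97M-V/def2-TZVP//B3LYP-D3(BJ)/def2-SVP in the gas phase. The same zero also carries a barrier of 21.8 kcal/mol above the complex of the two partners, in free energy (harmonic, 1 atm) at ωB97M-V/def2-TZVP//B3LYP-D3(BJ)/def2-SVP in the gas phase. Counted from the complex of the two partners the barrier in electronic energy at B3LYP-D3(BJ)/def2-SVP in the gas phase is 9.5 kcal/mol higher than counted from the separated molecules. The depth of the complex is no sharp number here: in a double-zeta basis close partners borrow each other's basis functions, and that lowers both the complex and the transition state by a few kcal/mol against the separated molecules.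

Where does the step lead? The path ends with a -43.8 kcal/mol reaction energy between the minima at the two ends of the path, in electronic energy at ωB97M-V/def2-TZVP//B3LYP-D3(BJ)/def2-SVP in the gas phase. The geometry method returns a -41.0 kcal/mol reaction energy between the minima at the two ends of the path, in electronic energy at B3LYP-D3(BJ)/def2-SVP in the gas phase. The overall step has a -51.5 kcal/mol reaction energy between the separate, relaxed molecules of the two sides, in electronic energy at ωB97M-V/def2-TZVP//B3LYP-D3(BJ)/def2-SVP in the gas phase. The blind forecast of -45.0 kcal/mol for the reaction energy in electronic energy between the separate, relaxed molecules of the two sides at ωB97M-V/def2-TZVP//B3LYP-D3(BJ)/def2-SVP in the gas phase came out 6.5 kcal/mol too high.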